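Take the reaction as drawn, and start with the groups that sit on the reacting atoms: `O=[C:3]=[CH:8]F.CO[C:4](OC)=[CH2:5]>>CO[C:4]1(OC)[C@@H:8](F)[C:3](=O)[CH2:5]1`. The step drawn here, read from left to right, is a [2+2] cycloaddition of a ketene with an alkene to a cyclobutanone.

Which atoms react? Four carbons, two from each molecule. In the ketene `O=[C:3]=[CH:8]F`, C3 is the central carbon: it carries the oxygen through one double bond and is joined to C8 through another. C8 carries one fluorine and one hydrogen, and the fluorine therefore stands directly on a reacting atom. Now turn to the alkene `CO[C:4](OC)=[CH2:5]`. C4 carries two methoxy groups, each joined through its oxygen, and has a double bond to C5. C5 is a methylene end, with two hydrogens. What do you see at the two ends of that double bond? Both substituents on one carbon, none on the other.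

Which bonds change? Two bonds form: C8-C4 joins the fluorine-bearing carbon of the ketene to the carbon with the two methoxy groups, and C3-C5 joins the central carbon of the ketene to the methylene end. C8-C3 drops to a single bond, and C5-C4 drops to a single bond. The carbon-oxygen double bond at C3 stays as drawn, and so do both methoxy groups.

What is new in the product `CO[C:4]1(OC)[C@@H:8](F)[C:3](=O)[CH2:5]1`? A ring of four carbon atoms. In it, the ketone carbon C3 is bonded to C8 and C5, and both of those are bonded to C4, which keeps its two methoxy groups. C8 is now a stereocentre, drawn as one configuration.

On geometries from B3LYP-D3(BJ)/def2-SVP throughout: electronic energies in the gas phase, with barriers from the complex of the two partners. From the separated molecules this step's barrier at B3LYP-D3(BJ)/def2-SVP reads -6.9 kcal/mol: the minus sign means that the saddle point lies below them; they first bind to a complex 8.2 kcal/mol below them, and from that complex the barriers here are counted. Keep basis-set superposition in mind: with a double-zeta basis, partners that sit close use each other's basis functions, so the complex and the saddle point both come out a few kcal/mol too low relative to the separated molecules. +0.6 kcal/mol: by so much this step's barrier moves from B3LYP-D3(BJ)/def2-SVP, 1.3 kcal/mol, to B3LYP-D3(BJ)/def2-TZVP, 1.9 kcal/mol. That move has a median of +1.4 kcal/mol in its class (94 steps computed alike) and runs from +0.7 kcal/mol to +2.1 kcal/mol in eight of ten: this step lies under the lower end of that span. What to allow for on a next step of this class computed alike: 0.7 kcal/mol around the barrier at B3LYP-D3(BJ)/def2-SVP with the class's median added, as in eight of ten or more of these steps. For this step the sum is 2.7 kcal/mol and the barrier at B3LYP-D3(BJ)/def2-TZVP 1.9 kcal/mol: 0.8 kcal/mol apart, outside the allowance; without the median added the miss is 0.6 kcal/mol; this step is one of the 94 steps counted.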